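`C1C[C:4](=[O+:3][O-:6])C1.C[OH:2]>>C[O:2][C:4]1([O:3][OH:6])CCC1`

`C1C[C:4](=[O+:3][O-:6])C1.[OH2:2]>>C1C[C:4]([O:3][OH:6])([OH:2])C1`

One class holds both reactions shown: taken from left to right as drawn, either one is an addition of the O-H bond of a single water or alcohol molecule across a carbonyl oxide, computed in the gas phase.

The single change between the two reactions is the group on O2: a methyl group in the methyl member, a hydrogen atom in the hydrogen member. On the left-hand side of each reaction stand two separate molecules: a carbonyl oxide built on a four-membered carbon ring, and a partner, methanol in the methyl member, water in the hydrogen member. In the carbonyl oxide, C4 is double-bonded to O3, which bears a positive formal charge, and O3 is joined to O6, which bears a negative one. In the partner, O2 holds H2. The right-hand side is one uncharged molecule. It has two bonds that the left-hand side lacks, C4-O2 and O6-H2; O2-H2 is lost, and C4-O3 drops to a single bond. The changed group sits directly on O2, an atom whose bonds change, on both sides: beside H2 on the left, and beside C4 on the right.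

Lower means further towards the negative; at 1.0 kcal/mol or less apart, two reaction energies are too close to call; at neither level is a structure relaxed again: reactants and products stand as optimised at B3LYP-D3(BJ)/def2-SVP; gas phase and electronic energy are common to the four reaction energies; one definition serves both members: right-hand side less left-hand side, taken between the separate, relaxed molecules of the two sides. Taken at B3LYP-D3(BJ)/def2-SVP, the reaction energy is -51.7 kcal/mol in the methyl member's case and -50.8 kcal/mol in the hydrogen member's: a difference of 0.9 kcal/mol, too close to call. At ωB97M-V/def2-TZVP, -51.1 kcal/mol is computed as the reaction energy of the methyl member, -48.3 kcal/mol as that of the hydrogen member: a difference of 2.8 kcal/mol, and the methyl member lies lower. Run the hydrogen member's reaction forwards and the methyl member's backwards, on paper: the energy of that exchange is the hydrogen member's reaction energy less the methyl member's. Between B3LYP-D3(BJ)/def2-SVP and ωB97M-V/def2-TZVP the shifts in reaction energy are +0.6 kcal/mol for the methyl member, +2.5 kcal/mol for the hydrogen member; the difference was +0.9 kcal/mol and becomes +2.8 kcal/mol: a change of 1.9 kcal/mol. Within the class (132 counted pairs from 95 reactions), signs aside, the median is 1.4 kcal/mol for a reaction energy's shift and 1.2 kcal/mol for a difference's change, and 1.9 kcal/mol bounds the change in eight pairs out of ten; ranking is possible at B3LYP-D3(BJ)/def2-SVP for 87 pairs: at ωB97M-V/def2-TZVP the ranking comes out the same in 73, opposite in 1, too close to call in 13; the pairs counted for the class include this pair. Looking ahead to the next pair of this class, take the difference as it stands at B3LYP-D3(BJ)/def2-SVP and use that value at ωB97M-V/def2-TZVP: eight pairs out of ten stay within 1.9 kcal/mol; the lower member stays the lower in 73 of 87 pairs that can be ranked; for a single reaction energy the median shift is 1.4 kcal/mol: above a difference's 1.2 kcal/mol, yet under twice that; the 1.9 kcal/mol reflects how the differences scatter, not how accurate either level is. This pair: a change of 1.9 kcal/mol in the difference, within the 1.9 kcal/mol that covers eight pairs in ten; at B3LYP-D3(BJ)/def2-SVP no lower member can be named, while at ωB97M-V/def2-TZVP the methyl member lies lower.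

How often such an estimate holds was counted on some computed cases of the class; for further cases it may hold less often.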